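The bonds you have to make in `C=C/[CH:2]=[N+:9](/C)[CH2-:5].C[C:1]#[C:6]c1ncco1>>C=C[C@H:2]1[N:9](C)[CH2:5][C:6](c2ncco2)=[C:1]1C` are C2-C1 and C5-C6, and no bond has to break outright. As drawn, from left to right, this step is a 1,3-dipolar cycloaddition of an azomethine ylide to an alkyne. What is the ylide? Read it from C2: this carbon carries one hydrogen and a vinyl group, and it is doubly bonded to N9. N9 holds the formal positive charge and a methyl group, and its single bond runs to C5, a methylene end with the formal negative charge. And the alkyne? Its triple bond joins C1 and C6. C1 carries a methyl group, and C6 carries an oxazole ring, attached through the ring carbon between nitrogen and oxygen. What do you get from the two partners? A new five-membered ring with N9 as its one nitrogen. C2-N9 drops to a single bond, and C1-C6 drops to a double bond. C2 now bears its hydrogen, its vinyl group and the new bond to C1, while C5 is a neutral ring methylene bonded to C6. Gas phase, electronic energies, barriers from the complex of the two partners; the geometries come from B3LYP-D3(BJ)/def2-SVP. Between B3LYP/def2-SVP and B3LYP-D3(BJ)/def2-SVP this step's barrier moves by -1.2 kcal/mol: from 9.0 kcal/mol to 7.8 kcal/mol. Computed alike, 37 steps of its class show a median move of -2.3 kcal/mol; eight of ten moves range from -3.1 kcal/mol to -1.0 kcal/mol: this step lies inside that span. On a next step computed alike the B3LYP/def2-SVP barrier and the class's median together estimate the barrier that B3LYP-D3(BJ)/def2-SVP would give, allowance 1.3 kcal/mol: for eight of ten or more of the counted steps the allowance was enough. If nothing is added, this step's barrier at B3LYP/def2-SVP is 1.2 kcal/mol off the one at B3LYP-D3(BJ)/def2-SVP; after the median is added the sum, 6.7 kcal/mol, stands 1.1 kcal/mol away, within the allowance. This step is itself among the 37 steps counted.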